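The reaction is `N[c:6]1[n:5][cH:2][nH:3][cH:9]1>>[H]/[N:3]=[CH:2]/[C@@H:9]1[N:5]=[C:6]1N`. How high is the barrier, and how long are the four forming and breaking bonds C9-C2, C9-N5, C2-N5 and C9-N3 at the transition state? The convention for the answer is this: the level is ωB97X-D3/def2-TZVP in the gas phase and the energies are given in electronic energy with zero-point energy, unless something else is named; a barrier is counted from the reactant as the data set optimised it. The energies at ωB97X-D3/def2-TZVP are those of the data set of Grambow, Pattanaik and Green; the set checked that the motion of the imaginary mode fits the bonds that change and reports no path followed down from the saddle point; bond orders, charges and any energy named at B3LYP-D3(BJ)/def2-SVP are ours, on the data set's geometries.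

What does the reactant look like? It is a five-membered ring of three carbons and two nitrogens. C6 bears the amino group and is bonded to N5 and to C9. N5 is bonded to C2, C2 to N3, which carries a hydrogen, and N3 to C9.

What does the product look like? C9, N5 and C6 make a three-membered ring, with the amino group still on C6. C2 and N3 stand outside that ring as an imine arm attached at C9.

Which bonds must change between the two drawings? C9-C2 forms and C9-N5 forms. C2-N5 breaks and C9-N3 breaks. So C9 exchanges its nitrogen neighbour N3 for N5 and takes on C2, while C2 gives up N5.

How are four changes around C9 arranged in a single saddle point? The calculation gives C9-C2 at 1.82 Å and C9-N5 at 1.88 Å and C2-N5 at 1.48 Å and C9-N3 at 2.65 Å at the transition state. For reference, the breaking bonds are C2-N5 at 1.31 Å in the reactant as the data set optimised it and C9-N3 at 1.38 Å. The bonds that form end up as C9-C2 at 1.48 Å in the product as the data set optimised it and C9-N5 at 1.54 Å.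

How far has each bond come in terms of electrons? Here by bond order is meant the Wiberg bond order in the IAO basis, by charge the IAO charge, at B3LYP-D3(BJ)/def2-SVP on the data set's geometries. On the two breaking bonds, the bond order of C9-N3 at the transition state, 0.18, is smaller than that of C2-N5, 0.87. On the two forming bonds, the bond order of C9-C2 at the transition state, 0.51, and that of C9-N5, 0.47, are about the same.

What share of its change has each bond made? For the breaking pair, C9-N3 has made 86% of its change in bond order at the transition state, and C2-N5 has made 44% of its change in bond order. For the forming pair, C9-C2 has made 42% of its change in bond order, and C9-N5 has made 51% of its change in bond order. Set against each forming bond, at the transition state, C9-N3 is further along than C9-C2, and at the transition state, C9-N3 is further along than C9-N5.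

Where does the charge sit once C9-N3 is this open? The calculation gives a charge of -0.23 e on N3 in the reactant as the data set optimised it and then a charge of -0.53 e on N3 at the transition state.

What kind of transition state is this overall? The calculation finds that the four forming and breaking bonds have made 56% of their change in bond order on average, and the transition state is central.

How do the two sides compare in energy? The calculation gives a reaction energy of 44.8 kcal/mol in electronic energy with zero-point energy at ωB97X-D3/def2-TZVP in the gas phase (between the two sides as the data set optimised them).

How high, then, is the climb? The calculation gives a barrier of 105.8 kcal/mol in electronic energy with zero-point energy at ωB97X-D3/def2-TZVP in the gas phase (above the reactant as the data set optimised it). For the back reaction it gives a reverse barrier of 61.0 kcal/mol in electronic energy with zero-point energy at ωB97X-D3/def2-TZVP in the gas phase (above the product as the data set optimised it).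

The answer: a barrier of 105.8 kcal/mol in electronic energy with zero-point energy at ωB97X-D3/def2-TZVP in the gas phase (above the reactant as the data set optimised it); C9-C2 at 1.82 Å and C9-N5 at 1.88 Å and C2-N5 at 1.48 Å and C9-N3 at 2.65 Å at the transition state.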